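`C=N/[CH:7]=[CH:2]/[CH2:5][CH2:8][NH2:3]`

What happens in the step below, and what barrier does the calculation give it at two levels of theory on one set of geometries, beside the other steps of its class?

An imine nitrogen sits on C7 and an amino nitrogen, N3, sits on C8 in the step `C=N/[CH:7]=[CH:2]/[CH2:5][CH2:8][NH2:3]>>[NH:3]=[CH2:8].C=N[CH2:7][CH:2]=[CH2:5]`.

This step is classed by the bonds that change in it: a carbon-hydrogen bond forms, a carbon-carbon bond breaks, a hydrogen-nitrogen bond breaks, a carbon-carbon single bond becomes a double bond, a carbon-nitrogen single bond becomes a double bond and a carbon-carbon double bond becomes a single bond; the other members are steps that start from one molecule, taken from two public data sets and computed anew, that share this pattern.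

The sorting looks at the changing bonds and at which of them share an atom, at nothing beyond in the molecule; the members hold up to 10 non-hydrogen atoms.

The reactant `C=N/[CH:7]=[CH:2]/[CH2:5][CH2:8][NH2:3]` is one open chain. A methylene end is double-bonded to an unlabelled nitrogen, and that nitrogen bears C7. C7 is double-bonded to C2. C2 bears the methylene carbon C5, and C5 is joined to the methylene carbon C8. H3 is one of the two hydrogens on N3.

The N3-H3 bond breaks and the new C7-H3 bond forms. C8-C5 breaks, so the chain is cut in two. C8-N3 rises to a double bond, C5-C2 rises to a double bond, and C7-C2 drops to a single bond. At the saddle point the reacting atoms C7, H3, N3, C8, C5 and C2 form a ring of six atoms.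

The products are `[CH2:8]=[NH:3]`, the small imine of C8 and N3, and `[CH2:5]=[CH:2][CH2:7]N=C`, in which C7 is now a methylene group bearing the former H3 and C5 is a methylene end.

Electronic energies in the gas phase, barriers from the minimum at the reactant end of the path; both levels on geometries from B3LYP-D3(BJ)/def2-SVP.

55.3 kcal/mol at M06-2X/def2-TZVP, 56.4 kcal/mol at ωB97M-V/def2-TZVP: this step's barrier moves by +1.1 kcal/mol between the two.

Over 62 steps of the class, computed alike, that change has a median of +1.4 kcal/mol; its middle eight tenths run from -0.2 kcal/mol to +2.1 kcal/mol: this step lies inside that span.

Here the allowance outweighs the class's median move, +1.4 kcal/mol; for a next step computed alike expect the barrier at ωB97M-V/def2-TZVP within 1.6 kcal/mol of its barrier at M06-2X/def2-TZVP plus the class's median: eight of ten or more of the counted steps lay inside.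

This step's own barriers, 55.3 kcal/mol at M06-2X/def2-TZVP and 56.4 kcal/mol at ωB97M-V/def2-TZVP, differ by 1.1 kcal/mol; once the median is added the distance is 0.3 kcal/mol (the sum: 56.7 kcal/mol): within the allowance.

This step belongs to the 62 steps counted.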